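The question is which bonds change between which atoms in the step `C[N:3]([C:6](OCC#N)=[O:2])[Si:1](C)(C)C>>C/[N:3]=[C:6](\OCC#N)[O:2][Si:1](C)(C)C`, and what the calculation gives for its barrier.

On the left, N3 bears a methyl group, the trimethylsilyl group through Si1, and the carbonyl carbon C6. C6 bears the doubly bonded O2 and a second oxygen, which carries the cyanomethyl group. Si1 bears three methyl groups and N3. As drawn, from left to right, this step is a 1,3-shift of a silyl group from nitrogen to oxygen.

The reactant is a carbamate with N3 as its nitrogen, and it holds no ring. Every atom in it and in the product is neutral as drawn. The four reacting atoms form an open chain: Si1 is bonded to N3, N3 to C6, and C6 to O2. Si1 and O2 are the two ends of that chain, and the reactant has no bond between them. Four bonds change in this step. Si1-N3 breaks, and Si1-O2 forms. N3-C6 rises to a double bond, and C6-O2 drops to a single bond. The three methyl groups remain on Si1, the methyl group remains on N3, and the cyanomethoxy group remains on C6: none of their bonds is among the four. New in the product are the Si1-O2 bond and the N3-C6 double bond: N3 now bears the methyl group and C6 alone, C6 bears N3, O2 and the cyanomethoxy oxygen, and O2 bears C6 and Si1.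

The geometries come from B3LYP-D3(BJ)/def2-SVP; the barriers, electronic energies in the gas phase, count from the reactant at its lowest located minimum. -2.8 kcal/mol: by so much this step's barrier moves from B3LYP-D3(BJ)/def2-SVP, 26.2 kcal/mol, to ωB97M-V/def2-TZVP, 23.4 kcal/mol. The 77 steps of its class computed alike show -2.1 kcal/mol in the median for that change, eight of ten between -3.8 kcal/mol and -1.5 kcal/mol: this step lies inside that span. Add the class's median to a barrier at B3LYP-D3(BJ)/def2-SVP: in eight of ten or more of these steps the sum lay within 1.7 kcal/mol of the barrier at ωB97M-V/def2-TZVP; on a next step of the class allow for as much. This step's own sum, 24.1 kcal/mol, misses its barrier at ωB97M-V/def2-TZVP by 0.7 kcal/mol: within the allowance.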